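As drawn, the step is `CO[C@@H:8]([CH2:2][CH:3]=[CH2:5])[C:1](OC)=[CH2:7]>>CO/[CH:8]=[C:1](/OC)[CH2:7][CH2:5][CH:3]=[CH2:2]`. Two methoxy groups sit in the reacting part of this molecule, on neighbouring carbons. C8 is a saturated carbon: it carries one methoxy group and one hydrogen, and it is bonded to C1 and C2. C1 carries the second methoxy group and is double-bonded to C7, a methylene end. C2 is a methylene group between C8 and C3, and C3 is double-bonded to C5, a second methylene end. The chain therefore runs C7, C1, C8, C2, C3, C5, with a double bond at each end of it.

Comparing the two sides of the drawing, C5-C7 forms and C2-C8 breaks. C3-C2 rises to a double bond and C8-C1 rises to a double bond, while C5-C3 and C1-C7 each drop to a single bond. On the right-hand side, C8 and C1 each still carry their methoxy group, and the stereocentre at C8 is gone. C7 and C5 are two linked methylene groups there, and C5 is attached to C3, which is double-bonded to C2.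

The step drawn here, read from left to right, is a Cope rearrangement.

Two conventions come in here. The level is B3LYP-D3(BJ)/def2-SVP in the gas phase, the energies are given in electronic energy and a barrier is counted from the minimum at the reactant end of the path, unless something else is named. Charges are IAO charges and bond orders are Wiberg bond orders in the IAO basis. The path has a single stage.

The atoms to watch are C5 and C7, the ends of the new bond, and C2 and C8, the ends of the bond that breaks. The point at 25% of the stretch of the path in which the bonds change has an electronic energy at B3LYP-D3(BJ)/def2-SVP in the gas phase of 24.4 kcal/mol above the minimum at the reactant end of the path, with 2.36 Å for C5-C7 (bond order 0.16), 1.81 Å for C2-C8 (0.78).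

Where does the transition state lie? 53% of the stretch of the path in which the bonds change lies before the transition state. The ring of six atoms at that place, C5, C3, C2, C8, C1 and C7, is a chair.

What lengths and bond orders do C5-C7 and C2-C8 have there? The point at 53% of the stretch of the path in which the bonds change has an electronic energy at B3LYP-D3(BJ)/def2-SVP in the gas phase of 35.1 kcal/mol above the minimum at the reactant end of the path, with 2.09 Å for C5-C7 (bond order 0.47), 2.12 Å for C2-C8 (0.43).

How high is the barrier? The calculation gives a 35.1 kcal/mol barrier in electronic energy above the minimum at the reactant end of the path at B3LYP-D3(BJ)/def2-SVP in the gas phase, and beside it stands a 41.8 kcal/mol barrier in electronic energy above the minimum at the reactant end of the path at ωB97M-V/def2-TZVP//B3LYP-D3(BJ)/def2-SVP in the gas phase.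

How far has the change in bond order come at the transition state? At the transition state the two forming and breaking bonds stand, on average, at 52% of their change in bond order; under 40% counts as early and over 60% as late, so it is central; the per cent of the stretch measures something else, the place on the way.

Where do C5-C7 and C2-C8 stand on the way down from there? The point at 96% of the stretch of the path in which the bonds change has an electronic energy at B3LYP-D3(BJ)/def2-SVP in the gas phase of 16.4 kcal/mol above the minimum at the reactant end of the path, with 1.62 Å for C5-C7 (bond order 0.92), 2.52 Å for C2-C8 (0.07).

From the point at 96% of that stretch the energy has 12.6 kcal/mol yet to fall to the minimum at the product end of the path. The step as a whole comes out with a 3.8 kcal/mol reaction energy in electronic energy between the minima at the two ends of the path at B3LYP-D3(BJ)/def2-SVP in the gas phase.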